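A: Here are the structures: `Cc1csc(-c2c([S@:4]([CH2:9][CH:5]=[CH2:2])=[O:8])nn(-c3c(Cl)cc(C(F)(F)F)cc3Cl)c2N)c1>>c1(C(F)(F)F)cc(Cl)c(c(c1)Cl)-n1nc(c(-c2scc(c2)C)c1N)[S:4][O:8][CH2:2][CH:5]=[CH2:9]`. The forecaster thought at once that the carbon-sulfur bond was long and weak. That should keep the barrier down, it reasoned.

B: What kind of step is this?

A: This is a [2,3]-sigmatropic shift of an allyl sulfoxide.

B: Read me the atoms.

A: In the drawn reactant, S4 bears O8 and C9, and the double bond C2-C5 stands at the other end of the allyl group. In the drawn product, O8 sits between S4 and C2, the double bond lies at C5-C9, and S4-O8 has dropped from a double to a single bond.

B: And the ring on sulfur?

A: The forecaster judged the pyrazole ring electron-poor. It expected that ring to ease carbon-sulfur cleavage and to lower the barrier slightly. It reasoned that no full charge separation would develop and that the allyl fragment would stay delocalised.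

B: Was anything expected to pull the other way?

A: The forecaster reasoned that the sulfoxide oxygen would be less nucleophilic. It also thought the reactant might gain a little from contact between the amino group and the sulfinyl oxygen, but that was a mistake: the two groups sit on non-adjacent pyrazole carbons, too far apart to touch. On that premise, it expected part of the supposed contact to be lost at the saddle point. The forecaster concluded with one figure for the electronic barrier.

B: What about the two bonds that change outright?

A: The forecaster argued that sulfur bonds were long and loose, so C9-S4 should stretch readily. It expected C2-O8 to stay far from its final length, with cleavage running slightly ahead of bond formation.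

B: Now the calculation.

A: The source of both energies and geometries is a neural network potential named OrbMol v2. The scale is gas-phase electronic energy, from the starting minimum.

B: How high is the climb?

A: The climb comes out as a 23.1 kcal/mol barrier. The blind guess of 20.5 kcal/mol for the barrier proved 2.6 kcal/mol too low. The path was traced from a single initial conformer.

B: And the balance between the two sides?

A: The calculation puts it at a -2.0 kcal/mol reaction energy from start to end of the path.

B: What does the saddle point look like in terms of bonding?

A: The bond orders are Wiberg values, from GFN2-xTB. The saddle point has C2-O8 with a bond order of 0.36 in the transition structure and C9-S4 with a bond order of 0.36. Beside them stand S4-O8 with a bond order of 1.61, C5-C9 with a bond order of 1.50 and C2-C5 with a bond order of 1.44.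

B: Give me the distances, beginning with the breaking bond.

A: The reactant has C9-S4 measuring 1.84 Å in the path's first minimum, and the saddle point has C9-S4 of length 2.39 Å at the saddle. The forecast of 2.40 Å for C9-S4 came out 0.01 Å too long.

B: And the forming bond?

A: The optimised saddle point has C2-O8 at 1.99 Å at the saddle point, and the product has C2-O8 of length 1.44 Å at the path's product end. The blind guess of 2.10 Å for C2-O8 in the transition state turned out 0.11 Å too long. The potential imitates ωB97M-V in def2-TZVPD. A shift fitted to DFT on like steps lowered the energy of the saddle point by three tenths of a kcal/mol. The gas-phase reaction energy does not settle the direction: in solution an allylic sulfoxide is usually more stable than its sulfenate, though less so with an electron-poor ring on sulfur.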